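`COC(OC)[C:9]#[C:5][CH2:6][O:4][S:1]C(C)C`

C9-S1 has to be made and C6-O4 has to be broken on the way through `COC(OC)[C:9]#[C:5][CH2:6][O:4][S:1]C(C)C>>COC(OC)[C:9](=[C:5]=[CH2:6])[S@@:1](C(C)C)=[O:4]`. The step drawn here, read from left to right, is a [2,3]-sigmatropic rearrangement of a propargylic sulfenate to an allenyl sulfoxide. The reactant is an open chain. A dimethoxymethyl group, a carbon bearing two methoxy groups and a hydrogen, is attached to C9. C9 is triply bonded to C5, and C5 carries the methylene carbon C6. C6 is bonded to O4, O4 to S1, and S1 bears an isopropyl group. Along the chain, O4, C6 and C5 stand between S1 and C9. At the saddle point the reacting atoms form a ring of five atoms. In the product, C6 has no bond to oxygen, and O4 is bonded to S1 alone, by a double bond. C5-C6 rises to a double bond, and C9-C5, triple in the reactant, is a double bond, which makes C5 the central carbon of an allene with C6 as its methylene end. C9 bears S1 and the dimethoxymethyl group, and S1, bearing O4, C9 and the isopropyl group, is drawn as a stereocentre. The geometries come from B3LYP-D3(BJ)/def2-SVP; the barriers, electronic energies in the gas phase, count from the reactant at its lowest located minimum. Between M06-2X/def2-TZVP and ωB97M-V/def2-TZVP this step's barrier moves by -2.8 kcal/mol: from 20.2 kcal/mol to 17.4 kcal/mol. In its class the 138 steps computed alike have a median move of -1.9 kcal/mol; eight of ten are found in the span from -2.5 kcal/mol to -1.2 kcal/mol: this step lies under the lower end of that span. For a next step of this class computed alike, add the class's median to its barrier at M06-2X/def2-TZVP and allow 0.7 kcal/mol either way for the barrier at ωB97M-V/def2-TZVP: the sum lay that near in eight of ten or more of the steps counted. With no median added, this step's two barriers, 20.2 kcal/mol and 17.4 kcal/mol, are 2.8 kcal/mol apart; the class's median added gives a sum of 18.3 kcal/mol, 0.9 kcal/mol away: outside the allowance. None of the 138 steps counted is this step.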